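What could the forecaster see, and what was hidden from it? It saw the two structures, the list of bonds that change, and the question; it saw no number. The reactant `C=C(O)[N:3](C)[O:5][CH:4]=C` carries a vinyl group on oxygen O5, and O5 is bonded to nitrogen N3, which also bears a methyl group and a hydroxy-substituted vinyl group. In the product `C=C(O)[N+:3](C)([O-:5])[CH:4]=C` the vinyl carbon C4 sits on N3, which now has a formal positive charge, while O5 has a formal negative charge. The bond N3-C4 forms. The bond C4-O5 breaks. N3 and O5 stay bonded to each other throughout, so the three reacting atoms make a ring of three atoms at the transition state.

What did the forecaster make of this? The forecaster reasoned that the charge-separated product should lie above the neutral reactant in energy. It reasoned that the transition state should therefore be late. The forecaster pictured C4 bridging the two heteroatoms in a tight three-centre arrangement. It thought that the vinyl group and the substituent on N3 could help somewhat, but it expected the three-centre shift and the uncompensated separation of charge to keep the barrier high. For the geometry, the forecaster expected the breaking bond to be stretched beyond its normal length, and it expected the forming bond to be somewhat the tighter of the two.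

What has to be known to test this? The geometry comes up for checking at the saddle point, where the calculation gives lengths of 1.58 Å for N3-C4 and 1.69 Å for C4-O5 at the transition state. As reference points the calculation gives C4-O5 at 1.37 Å at the reactant end of the path and N3-C4 at 1.48 Å at the product end of the path. The saddle point has a single imaginary frequency of 671i cm-1, and the path has a single stage.

How far has each bond changed there? A convention is needed for that: by bond order is meant the Wiberg bond order in the IAO basis, by charge the IAO charge, at B3LYP-D3(BJ)/def2-SVP. The calculation then finds that N3-C4 stands at 72% of its change in bond order at the transition state, and that C4-O5 stands at 56% of its change in bond order. Does charge build up on the way? The calculation puts 0.15 e on N3 and -0.46 e on O5.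

How high is the climb? A word on the counting: barriers are counted from the minimum at the reactant end of the path; unless something else is named they are given in electronic energy, in the gas phase, at ωB97M-V/def2-TZVP//B3LYP-D3(BJ)/def2-SVP. The calculation gives a barrier of 53.0 kcal/mol in electronic energy above the minimum at the reactant end of the path at ωB97M-V/def2-TZVP//B3LYP-D3(BJ)/def2-SVP in the gas phase. Across the step it gives a reaction energy of 24.6 kcal/mol in electronic energy between the minima at the two ends of the path at ωB97M-V/def2-TZVP//B3LYP-D3(BJ)/def2-SVP in the gas phase. Does the choice of functional matter for the climb? According to the calculation, the same saddle point gives a barrier in electronic energy above the minimum at the reactant end of the path in the gas phase of 54.9 kcal/mol at B3LYP-D3(BJ)/def2-SVP, 52.7 kcal/mol at M06-2X/def2-TZVP and 53.0 kcal/mol at ωB97M-V/def2-TZVP.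

Now the verdicts, item by item. On the position of the transition state: the blind forecast that the transition state would be late holds: the transition state is late. On the forming bond: the blind forecast of 1.90 Å for N3-C4 at the transition state came out 0.32 Å too long. On the breaking bond: the forecast of 1.95 Å for C4-O5 came out 0.26 Å too long. On the barrier: the blind forecast of 48.0 kcal/mol for the barrier in electronic energy above the minimum at the reactant end of the path at ωB97M-V/def2-TZVP//B3LYP-D3(BJ)/def2-SVP in the gas phase came out 5.0 kcal/mol too low.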